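Two methyl groups and a benzene ring sit on the reacting atoms: `C/[N:1]=[C:2](\C)[O:4][c:8]1ccc(C=O)cc1>>C[N:1]([C:2](C)=[O:4])[c:8]1ccc(C=O)cc1`. As drawn, from left to right, this step is a Chapman rearrangement.

The starting material is an aryl imidate. Its central carbon, C2, carries a methyl group, a double bond to N1 and a single bond to O4. N1 has a methyl group as its one other substituent. O4 links C2 to C8, a carbon of the benzene ring. C8 bears no hydrogen, and the two ring carbons next to it each carry one. The carbon straight across the ring from C8 carries a formyl group, an aldehyde that takes no part in the bond changes as drawn. No charge is drawn on any atom on either side. In the starting material, C8 and N1 are not bonded, and the path between them runs through O4 and C2, three bonds long.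

Four bonds change, all among N1, C2, O4 and C8. C8-N1 forms, a new bond from the ring carbon to nitrogen. C8-O4 breaks, and the ring leaves oxygen. O4-C2 rises to a double bond, and C2-N1 drops to a single bond. The benzene ring thus passes from O4 to N1, while both methyl groups and the formyl group stay on the atoms that carried them. Starting material and product hold the same atoms, so nothing is lost or taken up. The product is a tertiary amide: N1 now bears three carbons, namely its methyl group, C2 and C8, and C2 is a carbonyl carbon.

Counted from the reactant at its lowest located minimum: electronic energies, gas phase, geometries from B3LYP-D3(BJ)/def2-SVP throughout. From M06-2X/def2-TZVP to ωB97M-V/def2-TZVP this step's barrier goes from 38.8 kcal/mol to 36.2 kcal/mol: by -2.6 kcal/mol. Eight of ten of the 117 steps of its class computed alike show a move between -3.9 kcal/mol and -2.7 kcal/mol, with a median of -3.1 kcal/mol: this step lies over the upper end of that span. What to allow for on a next step of this class computed alike: 0.8 kcal/mol around the barrier at M06-2X/def2-TZVP with the class's median added, as in eight of ten or more of these steps. For this step the sum is 35.7 kcal/mol and the barrier at ωB97M-V/def2-TZVP 36.2 kcal/mol: 0.5 kcal/mol apart, within the allowance; that allowance is the span's longer side: a step can lie beyond the nearer end of the span and within the allowance; taken as it is, the barrier at M06-2X/def2-TZVP misses that at ωB97M-V/def2-TZVP by 2.6 kcal/mol; this step is one of the 117 steps counted.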